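Student: What does this four-membered ring do when it comes apart, and what barrier does that step have?

Tutor: Begin with the groups on the reacting atoms of `[H]/N=[C:6]1\[O:4][CH2:7][C@@H:1]1N>>[O:4]=[CH2:7].N=[C:6]=[CH:1]N`: C6 carries an exocyclic imine nitrogen with one hydrogen, C1 beside it carries an amino group and one hydrogen and is drawn as a stereocentre, C7 is a methylene, and O4 is the ring oxygen between C6 and C7.

What changes in this step is this: a carbon-carbon bond breaks, a carbon-oxygen bond breaks, a carbon-carbon single bond becomes a double bond and a carbon-oxygen single bond becomes a double bond; the class of this step holds steps that start from one molecule, taken from two public data sets and computed anew, that share one pattern of such changes with it. Membership goes by the changing bonds and by which of them share an atom, not by what else the molecule bears; the largest member has 9 non-hydrogen atoms.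

The reactant `[H]/N=[C:6]1\[O:4][CH2:7][C@@H:1]1N` is an oxetane whose ring runs C1, C6, O4, C7 and back to C1, and each of its four ring bonds has a part in the step. C1-C7 breaks and O4-C6 breaks; these two bonds share no atom, and the ring opens into two molecules. C1-C6 rises to a double bond. In the ketenimine `N=[C:6]=[CH:1]N`, C6 now bears two double bonds, one to its nitrogen and one to C1, and C1 bears the amino group and one hydrogen. C7-O4 rises to a double bond, giving formaldehyde `C=O`. At the saddle point the reacting atoms form a ring of four atoms.

Barriers from the minimum at the reactant end of the path, in electronic energy, in the gas phase, on geometries optimised at B3LYP-D3(BJ)/def2-SVP.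

Between M06-2X/def2-TZVP and ωB97M-V/def2-TZVP this step's barrier moves by +1.5 kcal/mol: from 63.7 kcal/mol to 65.2 kcal/mol. In its class, 99 steps computed alike, the same change comes to -0.9 kcal/mol in the median and to between -1.5 kcal/mol and +0.7 kcal/mol in eight of ten: this step lies over the upper end of that span. A median move of -0.9 kcal/mol is less than the scatter around it: the allowance counts for more than the median; the barrier at ωB97M-V/def2-TZVP of a next step computed alike is estimated by its barrier at M06-2X/def2-TZVP with the class's median added, give or take 1.6 kcal/mol: the sum lay that near in eight of ten or more of the steps counted. If nothing is added, this step's barrier at M06-2X/def2-TZVP is 1.5 kcal/mol off the one at ωB97M-V/def2-TZVP; with the median added the sum reads 62.8 kcal/mol and misses by 2.4 kcal/mol: outside the allowance; on this step the median added makes the miss larger, not smaller. The 99 steps counted include this step.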